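The first thought on seeing these structures would be of a conjugated pair of double bonds and a terminal alkene held in one chain. The step as drawn is `FC(F)/[CH:7]=[CH:2]/[CH:8]=[CH:1]/COC[CH:6]=[CH2:5]>>FC(F)[C@H:7]1[CH2:5][C@@H:6]2COC[C@H:1]2[CH:8]=[CH:2]1`. As drawn, from left to right, this step is an intramolecular Diels-Alder reaction. C7 carries the difluoromethyl group. C1 is joined through a methylene, the ether oxygen and a second methylene to C6, and C6 is double-bonded to the terminal methylene C5. In the product, C1-C6 and C7-C5 are new bonds, C8-C2 rises to a double bond, and C1-C8, C2-C7 and C6-C5 each drop to a single bond. A six-membered carbon ring results, fused to a five-membered ring that contains the oxygen.

The forecaster reasoned that the alkene was unactivated and that the difluoromethyl group was only weakly withdrawing. It expected scant help from any donor-acceptor effect. A tether of three atoms should spare entropic cost, but it should also exact a price at the forming five-membered ring. The forecaster concluded that the barrier would lie in the range of thermal reactions between unactivated partners and that the tether would lower it somewhat. Turning to the lengths, the forecaster expected C1-C6 to be the shorter forming bond at the saddle point because the short linker would already hold its two carbons close. C7-C5 should stay the longer one because C7 bore the difluoromethyl group and should be slightly depleted of electrons. The forecaster pictured both bonds still long with the two pi systems clearly engaged, and it concluded that the transition state would be central.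

The calculation locates a saddle point with a single imaginary frequency of 441i cm-1, and the path runs in one stage. Its height is the next matter. The setting, unless another is named: electronic energy, ωB97M-V/def2-TZVP//B3LYP-D3(BJ)/def2-SVP, the gas phase, with a barrier measured from the reactant at its lowest located minimum. With the saddle point and the minima on both sides kept as optimised at B3LYP-D3(BJ)/def2-SVP, the barrier in electronic energy above the reactant at its lowest located minimum in the gas phase comes to 21.8 kcal/mol at B3LYP-D3(BJ)/def2-SVP, 23.7 kcal/mol at M06-2X/6-31G(d), 21.3 kcal/mol at PBE0-D3(BJ)/def2-TZVP, 27.0 kcal/mol at ωB97X-D/6-311+G(d,p) and 26.6 kcal/mol at ωB97M-V/def2-TZVP. The blind forecast of 26.0 kcal/mol for the barrier in electronic energy above the reactant at its lowest located minimum at ωB97M-V/def2-TZVP//B3LYP-D3(BJ)/def2-SVP in the gas phase turned out 0.6 kcal/mol too low, which counts as a hit.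

Continuum models of the medium enter next. The barrier, counted from the reactant at its lowest located minimum, moves by 0.4 kcal/mol on the way from the gas phase into the SMD (solvation model based on density) continuum model of toluene, at B3LYP-D3(BJ)/def2-SVP, in electronic energy: the two values count as about the same. The barrier, counted from the reactant at its lowest located minimum, moves by 0.5 kcal/mol on the way from the gas phase into the SMD (solvation model based on density) continuum model of acetonitrile, at B3LYP-D3(BJ)/def2-SVP, in electronic energy: the two values count as about the same. The whole step comes with a reaction energy of -36.8 kcal/mol at ωB97M-V/def2-TZVP//B3LYP-D3(BJ)/def2-SVP in the gas phase, in electronic energy, between the reactant and the product, each at its lowest located minimum.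

The geometry of the saddle point can now be taken up. The ring fusion at this saddle point is trans. Inside the tether loop, the optimised structure has a C1-C6 distance of 2.17 Å at the transition state. The forecast of 2.15 Å for C1-C6 turned out 0.02 Å too short, which counts as a hit. At the carbon that bears the difluoromethyl group, the structure has a C7-C5 distance of 2.32 Å. The forecast of 2.35 Å for C7-C5 turned out 0.03 Å too long, which counts as a hit. For scale, the path offers a C1-C6 distance of 1.53 Å at the product end of the path and a C7-C5 distance of 1.55 Å.

Distances alone leave open how far the electrons have moved, and bond orders speak to that. The bond orders are of Wiberg's kind, in the IAO basis and the charges are IAO charges, at B3LYP-D3(BJ)/def2-SVP. The saddle point has C1-C6 with a bond order of 0.35 at the transition state and C7-C5 with a bond order of 0.34. Within the four-carbon stretch, the optimised structure has C8-C2 with a bond order of 1.38, C1-C8 with a bond order of 1.46 and C2-C7 with a bond order of 1.49. The alkene comes in with C6-C5 with a bond order of 1.52.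

Progress along each forming bond can be stated directly. C1-C6 has covered 36% of the way to its product bond order, and C7-C5 has covered 34% of the way to its product bond order. On average the two forming bonds stand at 35% of their change in bond order. The calculation assigns the step a synchronicity of 0.97 at the transition state. At the transition state, C1-C6 and C7-C5 are about equally far along. C1-C6 makes up 51% of the stretching of the two forming bonds in the imaginary mode, and C7-C5 makes up 49% of the stretching of the two forming bonds in the imaginary mode. One question remains, the place of the saddle point on the path. The blind forecast that the transition state would be central does not hold: this is an early transition state.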